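As drawn, the dipole `CC[C:6]#[N+:5][N-:7]C` carries an ethyl group on C6 and a methyl group on N7, with N5 between them. The alkyne `[CH:3]#[C:2]C(F)(F)F` bears a trifluoromethyl group on C2, while C3 holds only a hydrogen. Two bonds form, C6-C3 and N7-C2, so a ring closes, and in the product `CCc1cc(C(F)(F)F)n(C)n1` the trifluoromethyl group stands next to the methylated nitrogen.

The forecaster reasoned that a dipole of this kind would be reactive in itself and that the trifluoromethyl group would make the alkyne a good acceptor for it. It reasoned further that joining N7 to the substituted carbon should cost an electronic penalty, and that the methyl and trifluoromethyl groups would get in each other's way. The barrier was therefore expected to lie somewhat above the minimum for this class of dipole. For the reaction energy, the forecaster argued that trading two pi bonds for two sigma bonds within a conjugated ring should release a great deal of energy.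

A convention comes before any value: what follows is electronic energy at ωB97M-V/def2-TZVP on geometries from B3LYP-D3(BJ)/def2-SVP in the gas phase wherever nothing else is named, with each barrier counted from the separated molecules. For the saddle point, whose reacting atoms form a ring of five atoms, the calculation finds a barrier of 2.0 kcal/mol in electronic energy above the separated molecules at ωB97M-V/def2-TZVP//B3LYP-D3(BJ)/def2-SVP in the gas phase. On the height of this step, the blind forecast of 9.0 kcal/mol for the barrier in electronic energy above the separated molecules at ωB97M-V/def2-TZVP//B3LYP-D3(BJ)/def2-SVP in the gas phase was 7.0 kcal/mol too high. The two sides of the equation are linked by a reaction energy in electronic energy between the separate, relaxed molecules of the two sides at ωB97M-V/def2-TZVP//B3LYP-D3(BJ)/def2-SVP in the gas phase that comes to -119.1 kcal/mol. The blind forecast of -80.0 kcal/mol for the reaction energy in electronic energy between the separate, relaxed molecules of the two sides at ωB97M-V/def2-TZVP//B3LYP-D3(BJ)/def2-SVP in the gas phase was 39.1 kcal/mol too high.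

The same saddle point can be quoted in other kinds of energy. As for the zero-point term, going from electronic energy to electronic energy with zero-point energy at B3LYP-D3(BJ)/def2-SVP in the gas phase moves the barrier, counted from the separated molecules, by 0.8 kcal/mol, which counts as about the same. The enthalpy of activation is the difference in enthalpy between the transition state and the chosen starting point, that is, the electronic energy with zero-point and thermal terms added. Here going from electronic energy to enthalpy at B3LYP-D3(BJ)/def2-SVP in the gas phase moves the barrier, counted from the separated molecules, by 0.5 kcal/mol, which counts as about the same. The free energy is a different matter: going from electronic energy to free energy (harmonic, 1 atm) at B3LYP-D3(BJ)/def2-SVP in the gas phase raises the barrier, counted from the separated molecules, by 12.3 kcal/mol. With the low modes treated after Grimme and the standard state changed, the result is a barrier of 13.4 kcal/mol in free energy (low modes after Grimme, 1 M) above the separated molecules at ωB97M-V/def2-TZVP//B3LYP-D3(BJ)/def2-SVP in the gas phase.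

There remains the starting point of the count. The two partners form a complex ahead of the saddle point, and from it the computed value is a barrier of 6.1 kcal/mol in electronic energy above the complex of the two partners at ωB97M-V/def2-TZVP//B3LYP-D3(BJ)/def2-SVP in the gas phase.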